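Let us stand at the reactant end of the path and put the whole change on the board: `C=[C-:8][N+:5]([C:3](=C)C)=[C:9](C)C>>C=[C:8]([C:3](=C)C)[N:5]=[C:9](C)C`. We read the left-hand side atom by atom. C8 carries the formal negative charge and a methylene end, and it is bonded to N5, which carries the formal positive charge. N5 has two further partners. One is C3, which bears a methylene end and a methyl group. The other is C9, joined to N5 by a double bond and bearing two methyl groups. Neither drawing holds a ring.

Now the right-hand side. C8 still has its methylene end and its bond to N5, and it now has C3 as a third partner. N5 is left with C8 and C9, and the formal charges are gone. Comparing the two sides, the C8-C3 bond forms and the C3-N5 bond breaks, so C3 with its two substituents moves from N5 to the neighbouring C8. One bond forms and one breaks.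

That leaves us with some open questions. How high is the climb? Where along the path does the transition state lie? Do the two bonds change together or one after the other? And in how many stages does all this happen?

We need two conventions on the board. For energies, unless something else is named, an energy here is an electronic energy at B3LYP-D3(BJ)/def2-SVP in the gas phase, and a barrier is counted from the minimum at the reactant end of the path. For bonds, by bond order is meant the Wiberg bond order in the IAO basis, by charge the IAO charge.

Now we walk along the path, and our eyes stay on C3, the atom with a bond to N5 and a bond to make to C8. Partway up the climb, we read off its two distances: at 27% of the stretch of the path in which the bonds change the electronic energy at B3LYP-D3(BJ)/def2-SVP in the gas phase is 24.6 kcal/mol above the minimum at the reactant end of the path, with C8-C3 at 1.90 Å (bond order 0.31), C3-N5 at 1.50 Å (0.85).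

Next we look for the top. The transition state comes at 39% of the stretch of the path in which the bonds change, and judged by how far the bond changes have come, the transition state is early. The climb to that saddle point comes out as a barrier of 28.3 kcal/mol in electronic energy above the minimum at the reactant end of the path at B3LYP-D3(BJ)/def2-SVP in the gas phase. Beside it we write a barrier of 32.9 kcal/mol in electronic energy above the minimum at the reactant end of the path at ωB97M-V/def2-TZVP//B3LYP-D3(BJ)/def2-SVP in the gas phase.

Which of the two bonds has come further at the saddle point? At the transition state, C8-C3 is further along than C3-N5.

And what about the sequence over the whole stretch? In the calculation, along the path C8-C3 changes before C3-N5. We can mark each bond's midpoint on the board: C8-C3 is half changed at 36% of the stretch of the path in which the bonds change, and C3-N5 is half changed at 54% of that stretch. As for the number of stages, along the path the bonds change in one stage.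

We turn to the far side of the saddle point and look once more at the two distances around C3. At 99% of the stretch of the path in which the bonds change the electronic energy at B3LYP-D3(BJ)/def2-SVP in the gas phase is 20.0 kcal/mol below the minimum at the reactant end of the path, with C8-C3 at 1.53 Å (bond order 0.95), C3-N5 at 2.17 Å (0.04).

At 99% of that stretch the path is not yet at its end: the energy there lies 33.7 kcal/mol above the minimum at the product end of the path. The calculation gives a reaction energy of -53.7 kcal/mol in electronic energy between the minima at the two ends of the path at B3LYP-D3(BJ)/def2-SVP in the gas phase.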